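In the pyrrole `C[c:4]1[cH:3][c:8](O)[c:9](N)[nH:2]1`, a methyl group sits on C4, a hydroxyl group on C8 and an amino group on C9, while N2 and C3 each carry a hydrogen. The reaction as drawn is `C[c:4]1[cH:3][c:8](O)[c:9](N)[nH:2]1>>C[C@:4]12[CH:3]=[C:8](O)[C@@:9]1(N)[NH:2]2`. The bonds that change in this step: a carbon-carbon bond forms, an aromatic carbon-carbon bond becomes a double bond, two aromatic carbon-carbon bonds become single bonds and two aromatic carbon-nitrogen bonds become single bonds; the members of its class, steps that start from one molecule, drawn from two public data sets and recomputed here, share this pattern. The sorting looks at the changing bonds and at which of them share an atom, at nothing beyond in the molecule; the members hold up to 9 non-hydrogen atoms. The reactant is a single molecule whose five ring atoms run C4, C3, C8, C9, N2 and back to C4. C4 and C9 are both neighbours of N2 and share no bond in the pyrrole: one path between them passes through N2, the other through C3 and C8. The new bond C9-C4 forms across the ring, joining the carbon with the methyl group to the carbon with the amino group. C9-C8 drops to a single bond, and C4-C3 drops to a single bond as well. C8-C3 rises to a double bond, and N2-C4 drops to a single bond. The product `C[C@:4]12[CH:3]=[C:8](O)[C@@:9]1(N)[NH:2]2` is bicyclic: a three-membered ring of N2, C4 and C9 shares the new bond with a four-membered ring of C4, C3, C8 and C9. In it, C4 bears the methyl group and C9 the amino group, each bonded to N2 and to the other. C8 bears the hydroxyl group on the double bond, and C3 bears a hydrogen. One level throughout, B3LYP-D3(BJ)/def2-SVP, geometries and harmonic frequencies included; 298.15 K, an ideal gas at 1 atm; in this class one molecule passes through the saddle point; each barrier is taken from the minimum at the reactant end of the path. A free energy of activation holds more than the electronic barrier: the changes in zero-point energy and thermal enthalpy, and the entropy change times minus the temperature. In free energy the barrier of this step reads 94.5 kcal/mol, in electronic energy 96.3 kcal/mol: they differ by the correction, -1.8 kcal/mol. In the 58 steps counted for this class the median correction is -1.8 kcal/mol, four in five from -2.8 kcal/mol to -0.9 kcal/mol; this step's correction lies inside that range. With only the electronic barrier of a further step in hand: take off 1.8 kcal/mol, keep 1.0 kcal/mol as margin; at least four of five counted steps lay inside. On this step the rule predicts 94.5 kcal/mol, the calculation finds 94.5 kcal/mol, 0.0 kcal/mol away, inside the margin.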